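Start with the groups, as you can read them off the drawing: `O=c1o[cH:2][c:1](C(F)(F)F)[cH:8][cH:9]1.c1coc([C:7]#[CH:4])n1>>O=C1O[C@@H:2]2[C:1](C(F)(F)F)=[CH:8][C@H:9]1[CH:4]=[C:7]2c1ncco1`. The step drawn here, read from left to right, is a Diels-Alder reaction of a 2-pyrone with an alkyne.

What sits at the reacting atoms of the pyrone? C2 carries a hydrogen and is bonded to the ring oxygen. C9, at the other end, carries a hydrogen and is bonded to the carbonyl carbon. Between them lie C1 and C8: C1, bonded to C2, bears the trifluoromethyl group, and C8 bears a hydrogen. The pyrone `O=c1ccc(C(F)(F)F)co1` is a six-membered ring with one oxygen in it, and the carbonyl carbon stands beside that oxygen.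

And the alkyne `[CH:4]#[C:7]c1ncco1`? Its triple bond runs between C4 and C7. C4 is the terminal carbon and bears a hydrogen. C7 bears the oxazole ring, joined through the ring carbon that stands between the oxygen and the nitrogen of the oxazole.

Which bonds change? Two bonds form: C9-C4 joins the carbonyl side of the pyrone to the terminal alkyne carbon, and C2-C7 joins the oxygen side to the alkyne carbon that bears the oxazole ring. Draw the pyrone with its double bonds at C1-C2 and C9-C8. Then C1-C2 drops to a single bond, C9-C8 drops to a single bond, C8-C1 rises to a double bond, and the triple bond C4-C7 becomes a double bond.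

What is new in the product `O=C1O[C@H:2]2[C:7](c3ncco3)=[CH:4][C@@H:9]1[CH:8]=[C:1]2C(F)(F)F`? A six-membered carbon ring. The ring oxygen and the carbonyl carbon now bridge it across C2 and C9, each a saturated carbon bearing a hydrogen.

On geometries from B3LYP-D3(BJ)/def2-SVP throughout: electronic energies in the gas phase, with barriers from the separated molecules. 19.7 kcal/mol at M06-2X/def2-TZVP, 18.9 kcal/mol at ωB97M-V/def2-TZVP: this step's barrier moves by -0.8 kcal/mol between the two. Among the 163 steps of its class computed alike the median move is -0.5 kcal/mol; between -1.0 kcal/mol and -0.1 kcal/mol lie eight of ten: this step lies inside that span. A small median move, -0.5 kcal/mol: what counts on a next step of this class computed alike is the allowance, 0.5 kcal/mol around the barrier at M06-2X/def2-TZVP with the median added: it held in eight of ten or more of these steps. For this step too the sum came within the allowance: 19.2 kcal/mol, 0.3 kcal/mol from its barrier at ωB97M-V/def2-TZVP; taken as it is, the barrier at M06-2X/def2-TZVP misses that at ωB97M-V/def2-TZVP by 0.8 kcal/mol; this step is one of the 163 steps counted.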